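Notes for later. In `C[c:7]1[n:8][n:3][n:4](-c2cccc([N+](=O)[O-])c2)[n:9]1` the lone ring carbon, C7, carries a methyl group, and the ring nitrogen N4 carries a phenyl ring with a nitro group meta to the point of attachment. N8, N3 and N9 bear ring bonds alone. C7 has N8 and N9 as its ring neighbours, N4 has N3 and N9, and N3 is bonded to N8. That makes a five-membered ring of one carbon and four nitrogens. N9 stands between the two substituted ring atoms, while the unsubstituted pair N8 and N3 forms the opposite edge of the ring.

The whole step as drawn: `C[c:7]1[n:8][n:3][n:4](-c2cccc([N+](=O)[O-])c2)[n:9]1>>C[C:7]#[N+:9][N-:4]c1cccc([N+](=O)[O-])c1.[N:8]#[N:3]`.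

As drawn, from left to right, this step is a loss of dinitrogen from a 2,5-disubstituted tetrazole to a nitrile imine.

Two bonds break: C7-N8 and N4-N3. One molecule goes in and two come out. Breaking those two bonds frees the pair N3 and N8 from the ring, and it departs as `[N:8]#[N:3]`, with N3-N8 drawn as a triple bond and each nitrogen bearing that bond alone. C7, N9 and N4 stay joined in that sequence as an open chain, `C[C:7]#[N+:9][N-:4]c1cccc([N+](=O)[O-])c1`. New in this chain is C7-N9, drawn as a triple bond, with a formal positive charge on N9 and a formal negative charge on N4. C7 now bears the methyl group and the triple bond to N9, and N4 bears the nitrophenyl group and its single bond to N9. The methyl group and the nitrophenyl group are drawn alike on both sides of the arrow, and the nitro group keeps its own pair of formal charges.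

Counted from the minimum at the reactant end of the path: electronic energies, gas phase, geometries from B3LYP-D3(BJ)/def2-SVP throughout.

This step's barrier is 36.9 kcal/mol at B3LYP-D3(BJ)/def2-SVP and 33.5 kcal/mol at B3LYP-D3(BJ)/def2-TZVP: it moves by -3.4 kcal/mol.

Among the 40 steps of its class computed alike the median move is -3.4 kcal/mol; between -3.6 kcal/mol and -3.3 kcal/mol lie eight of ten: this step lies inside that span.

In eight of ten or more of these steps the class's median, added to the barrier at B3LYP-D3(BJ)/def2-SVP, gave the barrier at B3LYP-D3(BJ)/def2-TZVP to within 0.2 kcal/mol: on a next step of the class computed alike allow for that much.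

Held against this step: the sum, 33.5 kcal/mol, lies 0.0 kcal/mol from the barrier at B3LYP-D3(BJ)/def2-TZVP, 33.5 kcal/mol: inside the allowance.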